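Bonds to make and bonds to break: which are they, label by label, in `C=CC[N+:7](=[CH2:8])[O-:4].CC/[CH:1]=[CH:6]/C=O>>C=CC[N:7]1[CH2:8][C@H:6](C=O)[C@@H:1](CC)[O:4]1`? As drawn, from left to right, this step is a 1,3-dipolar cycloaddition of a nitrone to an alkene. Start on the left, where you have two separate molecules. The nitrone has a formal positive charge on its nitrogen, N7, which is doubly bonded to the methylene end C8 and singly bonded to O4, and O4 has the formal negative charge. An allyl group sits on N7. The partner is an alkene with the double bond C6-C1. C6 carries a formyl group, C1 carries an ethyl group, and these two groups stand trans across the double bond. On the right you have one molecule. What is new there? C8-C6 forms, joining the methylene end of the nitrone to the formyl-bearing carbon, and O4-C1 forms, joining the oxygen to the ethyl-bearing carbon. C8-N7 drops to a single bond, and C6-C1 drops to a single bond. Which bond is gone altogether? None, as drawn. What does the product contain? A ring of five atoms, running N7, C8, C6, C1, O4 and closing through the nitrogen-oxygen bond. It has no formal charges, and C6 and C1 are stereocentres. The two reaction energies told here are taken between the separate, relaxed molecules of the two sides, as the product side's energy less the reactant side's; a single level serves throughout, B3LYP-D3(BJ)/def2-SVP in the gas phase, for geometries and harmonic frequencies too; throughout this class two molecules become one. The electronic reaction energy of this step, -28.0 kcal/mol, becomes -24.2 kcal/mol with zero-point energy: the correction amounts to +3.8 kcal/mol. The correction is a change in zero-point energy, the energy that every vibration keeps even at absolute zero: one molecule made from two has more vibrations than the two had together. Taking every class together, over 22,029 computed steps in which two molecules become one, none larger than 28 non-hydrogen atoms, +4.5 kcal/mol is the median correction, and from +3.4 kcal/mol to +5.6 kcal/mol lie four in five; so a step of no known class is estimated by its electronic reaction energy plus 4.5 kcal/mol, with 1.1 kcal/mol as the margin. That margin comes from the classes counted, most of them cycloadditions, and holds less often outside them. Narrowed to this class (494 counted steps) the median correction is +4.2 kcal/mol and four in five fall between +3.6 kcal/mol and +4.7 kcal/mol; the step told here stands inside that range. The reaction energy with zero-point energy of a further step of this class is estimated by its electronic reaction energy plus 4.2 kcal/mol, the margin being 0.6 kcal/mol (how far that range reaches from its median); the margins told here describe the correction's spread, not the reaction energy's accuracy. For this step the count of molecules alone leads to -23.5 kcal/mol, the calculation to -24.2 kcal/mol: a gap of 0.7 kcal/mol, inside the count's margin of 1.1 kcal/mol. By the class's rule the estimate is -28.0 kcal/mol plus 4.2 kcal/mol, or -23.8 kcal/mol: a gap of 0.4 kcal/mol to the computed -24.2 kcal/mol, inside that rule's margin of 0.6 kcal/mol; on this step the class's rule is the closer of the two.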